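In `CC(C)(C)[C@H:3]1[CH:8]=[CH:9][CH2:4][C:2](=O)[O:6]1>>CC(C)(C)/[CH:3]=[CH:8]/[CH:9]=[CH2:4].O=[C:2]=[O:6]` the bonds to be broken are C4-C2 and C3-O6, and the bonds to be made double are C4-C9, C8-C3 and O6-C2. The step drawn here, read from left to right, is a retro-hetero-Diels-Alder loss of carbon dioxide from a 3,6-dihydro-2-pyranone to a diene. The reactant is a six-membered ring built from C2, O6, C3, C8, C9 and C4. C2 is the carbonyl carbon of a cyclic ester: it bears a doubly bonded oxygen that carries no label, and it is singly bonded to the ring oxygen O6 and to C4. O6 links C2 to C3. C3 is a stereocentre and bears one hydrogen and a tert-butyl group beside its ring bonds to O6 and C8. C8 and C9 share the one carbon-carbon double bond of the ring, and each bears one hydrogen. C4 is a methylene group between C9 and C2. Two bonds break, C4-C2 and C3-O6, and these two cuts divide the ring into a four-carbon chain and a fragment holding C2 and O6. In the chain, C8-C3 rises to a double bond, C4-C9 rises to a double bond, and C9-C8 drops to a single bond. The chain is the diene, with the tert-butyl group and one hydrogen on C3, a terminal methylene group at C4, and the new C3-C8 double bond drawn trans. In the other fragment, O6-C2 rises to a double bond, and C2 now bears two doubly bonded oxygens as carbon dioxide. Both barriers are electronic energies in the gas phase, counted from the reactant at its lowest located minimum, on geometries from B3LYP-D3(BJ)/def2-SVP. From B3LYP-D3(BJ)/def2-SVP to B3LYP-D3(BJ)/def2-TZVP this step's barrier goes from 36.7 kcal/mol to 33.5 kcal/mol: by -3.2 kcal/mol. Among the 476 steps of its class computed alike the median move is -2.9 kcal/mol; between -3.5 kcal/mol and -2.3 kcal/mol lie eight of ten: this step lies inside that span. In eight of ten or more of these steps the class's median, added to the barrier at B3LYP-D3(BJ)/def2-SVP, gave the barrier at B3LYP-D3(BJ)/def2-TZVP to within 0.6 kcal/mol: on a next step of the class computed alike allow for that much. Held against this step: the sum, 33.8 kcal/mol, lies 0.3 kcal/mol from the barrier at B3LYP-D3(BJ)/def2-TZVP, 33.5 kcal/mol: inside the allowance. B3LYP-D3(BJ)/def2-TZVP puts this step's barrier too low: on the same geometries ωB97M-V/def2-TZVP gives 42.7 kcal/mol.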